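`CCO[C@@H:8]([CH:1]=[CH2:4])[O:2][C:5](C(F)(F)F)=[NH:7]`

Notes to self, one step, one saddle point, several levels. C8 carries an ethoxy group and O2, and next to it sits C1, the inner carbon of a vinyl group that ends in C4. O2 is joined to C5, and C5 bears a trifluoromethyl group and a double bond to N7, which has one hydrogen on it. The step as drawn: `CCO[C@@H:8]([CH:1]=[CH2:4])[O:2][C:5](C(F)(F)F)=[NH:7]>>CCO/[CH:8]=[CH:1]/[CH2:4][NH:7][C:5](C(F)(F)F)=[O:2]`. As drawn, from left to right, this step is a [3,3]-sigmatropic rearrangement of an allylic imidate to an amide (the Overman type).

Reading across the arrow, N7-C4 forms and O2-C8 breaks. C5-O2 rises to a double bond, and C8-C1 rises to a double bond as well. N7-C5 drops to a single bond, and C1-C4 drops to a single bond. In the product the ethoxy group is still on C8 and the trifluoromethyl group is still on C5. At the saddle point the reacting atoms form a ring of six atoms, a chair.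

The saddle point and the minima on both sides were optimised at B3LYP-D3(BJ)/def2-SVP, and every other level here is a single point on those geometries. What does going to each of those levels do to the barrier of this step? How high is the barrier at each one? And what happens to the reaction energy?

For these notes, unless the sentence names something else, read every energy as electronic energy at B3LYP-D3(BJ)/def2-SVP in the gas phase and every barrier as measured from the reactant at its lowest located minimum.

The first single point to check is ωB97X-D/def2-SVP. Going from B3LYP-D3(BJ)/def2-SVP to ωB97X-D/def2-SVP//B3LYP-D3(BJ)/def2-SVP, in electronic energy in the gas phase, raises the barrier, counted from the reactant at its lowest located minimum, by 6.7 kcal/mol. Next is its partner with the other basis set, ωB97X-D/def2-TZVP. Going from B3LYP-D3(BJ)/def2-SVP to ωB97X-D/def2-TZVP//B3LYP-D3(BJ)/def2-SVP, in electronic energy in the gas phase, raises the barrier, counted from the reactant at its lowest located minimum, by 4.4 kcal/mol. That leaves the remaining functional, ωB97M-V/def2-TZVP. Going from B3LYP-D3(BJ)/def2-SVP to ωB97M-V/def2-TZVP//B3LYP-D3(BJ)/def2-SVP, in electronic energy in the gas phase, raises the barrier, counted from the reactant at its lowest located minimum, by 5.1 kcal/mol.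

Now the barriers themselves, in the same order, opening with the level of the geometry. The calculation gives a barrier that comes to 22.6 kcal/mol in electronic energy above the reactant at its lowest located minimum at B3LYP-D3(BJ)/def2-SVP in the gas phase. Next in line stands a barrier that comes to 29.3 kcal/mol in electronic energy above the reactant at its lowest located minimum at ωB97X-D/def2-SVP//B3LYP-D3(BJ)/def2-SVP in the gas phase. After that comes a barrier that comes to 27.0 kcal/mol in electronic energy above the reactant at its lowest located minimum at ωB97X-D/def2-TZVP//B3LYP-D3(BJ)/def2-SVP in the gas phase. The last of the four is a barrier that comes to 27.7 kcal/mol in electronic energy above the reactant at its lowest located minimum at ωB97M-V/def2-TZVP//B3LYP-D3(BJ)/def2-SVP in the gas phase.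

The far end of the path still needs writing down, product against reactant, with the levels again in that order. The step starts from a -19.3 kcal/mol reaction energy in electronic energy between the reactant and the product, each at its lowest located minimum at B3LYP-D3(BJ)/def2-SVP in the gas phase. Then comes a -20.7 kcal/mol reaction energy in electronic energy between the reactant and the product, each at its lowest located minimum at ωB97X-D/def2-SVP//B3LYP-D3(BJ)/def2-SVP in the gas phase. Beside it stands a -20.3 kcal/mol reaction energy in electronic energy between the reactant and the product, each at its lowest located minimum at ωB97X-D/def2-TZVP//B3LYP-D3(BJ)/def2-SVP in the gas phase. The final entry in these notes is a -17.0 kcal/mol reaction energy in electronic energy between the reactant and the product, each at its lowest located minimum at ωB97M-V/def2-TZVP//B3LYP-D3(BJ)/def2-SVP in the gas phase.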